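On the left of `C/[N:1]=[CH:9]/[C:8](C)=[CH:2]\[O:4][SiH:5](C)C>>C[N:1](/[CH:9]=[C:8](/C)[CH:2]=[O:4])[SiH:5](C)C`, Si5 carries one hydrogen and two methyl groups and is bonded to O4, which is joined to C2, a carbon with one hydrogen; at the other end of the chain, N1 carries a methyl group and is doubly bonded to C9, which also bears one hydrogen. As drawn, from left to right, this step is a 1,5-shift of a silyl group from oxygen to nitrogen. The reactant `C/[N:1]=[CH:9]/[C:8](C)=[CH:2]\[O:4][SiH:5](C)C` is an open chain that unites a silyl enol ether with an imine, and the methyl-bearing C8 links the two parts through its double bond to C2 and its single bond to C9. The product `C/[C:8]([CH:2]=[O:4])=[CH:9]/[N:1](C)[SiH:5](C)C` is an open-chain aldehyde with C2 as its carbonyl carbon, and also an enamine whose nitrogen N1 holds three single bonds: to its methyl group, to C9 and to Si5. Neither side carries a formal charge. N1-Si5 is the new bond, and O4-Si5 is lost. C9-C8 and C2-O4 each rise to a double bond, and N1-C9 and C8-C2 each drop to a single bond. Both levels are run on one set of geometries, from B3LYP-D3(BJ)/def2-SVP; all energies are electronic energies in the gas phase; by reaction energy is meant the difference between the reactant and the product, each at its lowest located minimum. From M06-2X/def2-TZVP to ωB97M-V/def2-TZVP this step's reaction energy goes from 6.3 kcal/mol to 4.4 kcal/mol, a shift of -1.9 kcal/mol. Over 66 counted steps of this class, the shift has a median of -1.4 kcal/mol, eight of ten from -2.1 kcal/mol to -0.7 kcal/mol; this step is among those counted and lies inside that span. For a further step of this class, its reaction energy at M06-2X/def2-TZVP less 1.4 kcal/mol stands for the one at ωB97M-V/def2-TZVP; 0.7 kcal/mol is the margin (how far that span reaches from its median); such a margin covers the move from one level to the other and says nothing of the error left at the second. This step by the rule: 6.3 kcal/mol less 1.4 kcal/mol comes to 4.9 kcal/mol; the value computed at ωB97M-V/def2-TZVP is 4.4 kcal/mol; the difference, 0.5 kcal/mol, is inside the margin.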